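The bonds to make and break, by atom label, come straight from the drawing: `O=C[C:3]#[N+:7][S-:5].CO[C:1]1=[CH:9]CCCC1=O>>CO[C@:1]12C(=O)CCC[C@H:9]1[C:3](C=O)=[N:7][S:5]2`. As drawn, from left to right, this step is a 1,3-dipolar cycloaddition of a nitrile sulfide to an alkene. C3-C9 and S5-C1 are the two new bonds, and no pair of bonded atoms on the left comes apart on the right. C9-C1, the alkene of the ring, drops to a single bond. C3-N7 is drawn triple on the left and double on the right. One partner is the nitrile sulfide, with a formal plus on N7, a formal minus on S5 and an aldehyde group on C3. The other partner is a six-membered ring ketone that holds an enol ether. C1 carries the methoxy group and is bonded to the ketone's carbonyl carbon, while C9, the other alkene carbon, carries one hydrogen. On the right stands a single neutral molecule with two fused rings, and the formal charges of N7 and S5 are gone. The new five-membered ring runs through C1, S5, N7, C3 and C9, and it shares C1-C9 with the six-membered ring of the ketone. C1 ends up with sulfur and the methoxy oxygen on one carbon. C1 and C9 are both stereocentres in the product, with the configuration as drawn. A single level serves throughout, B3LYP-D3(BJ)/def2-SVP in the gas phase, for geometries and harmonic frequencies too; the class is one in which two molecules become one; the two reaction energies told here are taken between the separate, relaxed molecules of the two sides, as the product side's energy less the reactant side's. In electronic energy the reaction energy is -46.1 kcal/mol, with zero-point energy -42.8 kcal/mol: this step's correction comes to +3.3 kcal/mol. Every vibration keeps some energy even at absolute zero, its zero-point energy; where two molecules join, part of their translation and rotation turns into new vibrations, which add to the product side's zero-point energy. Class aside, over 22,029 computed steps in which two molecules become one, none larger than 28 non-hydrogen atoms, around a median of +4.5 kcal/mol, four in five of the corrections lie from +3.4 kcal/mol to +5.6 kcal/mol; for a similar step of a class not counted here: add 4.5 kcal/mol to its electronic reaction energy; margin 1.1 kcal/mol. That margin comes from the classes counted, most of them cycloadditions, and holds less often outside them. Among 792 counted steps of this class the median correction is +3.8 kcal/mol; +3.3 kcal/mol to +4.6 kcal/mol holds four in five; the step told here stands at the lower end of that range. To estimate the reaction energy with zero-point energy of a further step of this class, add 3.8 kcal/mol to its electronic reaction energy and allow 0.8 kcal/mol (how far that range reaches from its median); what the margin covers is the correction's spread, not the error of a reaction energy. For this step the coarser estimate is -41.6 kcal/mol, the computed value -42.8 kcal/mol: 1.2 kcal/mol away, outside the coarser rule's margin of 1.1 kcal/mol. The class's rule yields -46.1 kcal/mol plus 3.8 kcal/mol, that is -42.3 kcal/mol, and leaves 0.5 kcal/mol to the computed -42.8 kcal/mol: inside the class's margin of 0.8 kcal/mol; the nearer estimate is the class's. For steps of this kind the more reliable ωB97M-V/def2-TZVP puts the electronic reaction energy about 8 kcal/mol lower than B3LYP-D3(BJ)/def2-SVP does, which would make it about -54 kcal/mol for this step.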